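`CC(=O)OC[c:4]1[n:6][n:9][n:8](-c2ccccc2)[n:7]1`

Of the bonds C4-N6, N8-N9, C4-N7 and N9-N6, which have to break and which have to gain order in `CC(=O)OC[c:4]1[n:6][n:9][n:8](-c2ccccc2)[n:7]1>>CC(=O)OC[C:4]#[N+:7][N-:8]c1ccccc1.[N:6]#[N:9]`? The step drawn here, read from left to right, is a loss of dinitrogen from a 2,5-disubstituted tetrazole to a nitrile imine.

What is the starting molecule? Its core is a five-membered ring of one carbon and four nitrogens. Read round the ring, the atoms run C4, N6, N9, N8, N7, and N7 closes the ring back onto C4.

What sits at the reacting atoms? Two ring atoms carry substituents. C4 bears a methylene group, and that methylene is bonded to the single-bonded oxygen of an acetate ester. N8 bears a phenyl ring, attached through one ring carbon. N6, N9 and N7 bear no substituent. On one path round the ring, N7 alone lies between C4 and N8; on the other path, N6 and N9 lie between them.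

Which bonds break? C4-N6 breaks, and N8-N9 breaks. These two bonds are the ones that tie the pair N6 and N9 to the rest of the ring, and with both gone the ring is open. N7 stays bonded to C4 and to N8.

What is new on the right of the arrow? The pair N6 and N9 stands alone as dinitrogen, with N9-N6 drawn as a triple bond. The other product is an open chain in which C4-N7 is drawn as a triple bond, N7 carries a formal positive charge and N8 a formal negative charge. No bond is drawn between atoms that were unbonded in the reactant.

What stays as it was? The acetate ester, the methylene group and the phenyl ring are drawn alike on both sides.

Both barriers count from the reactant at its lowest located minimum, at B3LYP-D3(BJ)/def2-SVP in the gas phase, with geometries and harmonic frequencies of that level; in this class one molecule passes through the saddle point. Added here is the change in zero-point energy, the energy that a molecule's vibrations keep even at absolute zero. 38.1 kcal/mol in electronic energy, 34.4 kcal/mol with zero-point energy: a correction of -3.7 kcal/mol. 197 reactions of the class are counted: their median correction is -3.7 kcal/mol, and four of five run from -3.9 kcal/mol to -3.6 kcal/mol. A margin of 0.2 kcal/mol around the electronic barrier less 3.7 kcal/mol took in at least four in five of these reactions: keep it for a further reaction. For this reaction the median correction gives 34.4 kcal/mol, the computed barrier 34.4 kcal/mol: a gap of 0.0 kcal/mol, inside the margin.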